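In `C=[C:6]1[C:8](=O)[O:2][C:3]1=O>>C=[C:6]=[C:8]=O.O=[C:3]=[O:2]` the bonds to be made and broken are these: C3-C6 and C8-O2 break, while C8-C6 and C3-O2 each rise to a double bond. Sorted by what happens to the bonds, this step stands with steps that start from one molecule, from two public data sets, recomputed at one level, in which likewise a carbon-carbon bond breaks, a carbon-oxygen bond breaks, a carbon-carbon single bond becomes a double bond and a carbon-oxygen single bond becomes a double bond. In the steps of one class the same bonds change and the same ones share an atom; the members have at most 9 non-hydrogen atoms. The reactant is a cyclic anhydride with a ring of four atoms, running C6, C8, O2, C3 and closing through the bond from C3 to C6. O2 is the ring oxygen and links the two acyl carbons, C8 and C3, each of which bears a carbonyl oxygen outside the ring. C6, the remaining ring atom, carries a methylene group through a double bond outside the ring, and the two hydrogens of that methylene group are the only hydrogens in the molecule. The two bonds that break share no atom, so the ring is cut into two pieces, one holding C3 and O2, the other holding C6 and C8. At the saddle point the reacting atoms C3, C6, C8 and O2 form a ring of four atoms. One product is carbon dioxide, in which C3 bears two double bonds to oxygen, one of them to O2. The other is a ketene with three double bonds in an unbroken chain, from the methylene carbon through C6 and C8 to the carbonyl oxygen. The two barriers are taken from the minimum at the reactant end of the path; one level serves throughout, B3LYP-D3(BJ)/def2-SVP in the gas phase, for geometries and harmonic frequencies too; in this class one molecule passes through the saddle point. To the electronic barrier is added the change in zero-point energy, the energy that a molecule's vibrations keep even at absolute zero. For this step the calculation gives 31.6 kcal/mol in electronic energy and 29.4 kcal/mol with zero-point energy: its correction is -2.2 kcal/mol. 90 steps of the class are counted: their median correction is -3.1 kcal/mol, and four of five run from -4.0 kcal/mol to -2.4 kcal/mol; this step's correction lies over that range. With 3.1 kcal/mol taken off, the electronic barrier met the barrier with zero-point energy within 0.9 kcal/mol in at least four of five counted steps; the same serves for a further step of the class. Applied here the rule yields 28.5 kcal/mol, the calculation 29.4 kcal/mol; that leaves 0.9 kcal/mol, which is inside the margin; the margin is the greater distance from the median to an end of the range, so a step past the end nearer the median may still fall inside it.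

How often such an estimate holds was counted on some computed cases of the class; for further cases it may hold less often.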